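`C[CH2:3][OH:6].c1coc([C:7](C2CC2)=[O:5])c1`

I look at the reacting atoms. C3 carries a methyl group, H3 and O6, and O6 carries H6. C7 carries O5, a furan ring and a cyclopropyl ring. I write the step down: `C[CH2:3][OH:6].c1coc([C:7](C2CC2)=[O:5])c1>>C[CH:3]=[O:6].c1coc([C@@H:7](C2CC2)[OH:5])c1`. The step drawn here, read from left to right, is an uncatalysed transfer of two hydrogens from an alcohol to a carbonyl group. H3-C7 and H6-O5 form. H3-C3 and O6-H6 break. C3-O6 rises to a double bond, and C7-O5 drops to a single bond.

The height of the climb is my first question. The forecaster reasoned that no metal or acid was present to polarize the carbonyl group or activate the alcohol. The forecaster argued that H3-C3 had to break while C7 pyramidalized. It thought the cyclic arrangement would be poorly stabilized. It expected the furan ring and the cyclopropyl group to take up some partial charge at C7, and that would ease the barrier slightly.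

The energy of the two sides is my second question. The forecaster reasoned that oxidizing a primary alcohol would cost more than reducing a ketone would regain. The forecaster thought that two carbon substituents would stabilize a ketone carbonyl better than an aldehyde carbonyl. It expected the conjugation with the furan ring to be lost at C7, along with the donation from the cyclopropyl group. It expected a contact between the new hydroxyl group and the furan oxygen to offset part of that loss. The forecaster concluded that the step would be uphill.

Now I need numbers. I fix the convention: unless the sentence names something else, read every energy as electronic energy at ωB97M-V/def2-TZVP on geometries from B3LYP-D3(BJ)/def2-SVP in the gas phase and every barrier as measured from the separated molecules. The calculation gives a barrier that comes to 31.3 kcal/mol above the separated molecules, in electronic energy at ωB97M-V/def2-TZVP//B3LYP-D3(BJ)/def2-SVP in the gas phase. The blind forecast of 48.0 kcal/mol for the barrier in electronic energy above the separated molecules at ωB97M-V/def2-TZVP//B3LYP-D3(BJ)/def2-SVP in the gas phase lies 16.7 kcal/mol over the calculated value.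

I go through the kinds of energy, one term at a time. Zero-point energy is the next term, and I note a barrier that comes to 27.9 kcal/mol above the separated molecules, in electronic energy with zero-point energy at ωB97M-V/def2-TZVP//B3LYP-D3(BJ)/def2-SVP in the gas phase. The enthalpy of activation is the heat taken up in going from the starting molecules to the saddle point at constant pressure. That term comes out as a barrier that comes to 27.2 kcal/mol above the separated molecules, in enthalpy at ωB97M-V/def2-TZVP//B3LYP-D3(BJ)/def2-SVP in the gas phase. Free energy is next, with a barrier that comes to 40.3 kcal/mol above the separated molecules, in free energy (harmonic, 1 atm) at ωB97M-V/def2-TZVP//B3LYP-D3(BJ)/def2-SVP in the gas phase. The low modes get their own treatment, and I write a barrier that comes to 40.9 kcal/mol above the separated molecules, in free energy (low modes after Grimme, 1 atm) at ωB97M-V/def2-TZVP//B3LYP-D3(BJ)/def2-SVP in the gas phase. The standard state is the last term. With that change I note a barrier that comes to 38.4 kcal/mol above the separated molecules, in free energy (harmonic, 1 M) at ωB97M-V/def2-TZVP//B3LYP-D3(BJ)/def2-SVP in the gas phase. The same change on the low modes leaves a barrier that comes to 39.0 kcal/mol above the separated molecules, in free energy (low modes after Grimme, 1 M) at ωB97M-V/def2-TZVP//B3LYP-D3(BJ)/def2-SVP in the gas phase.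

Now the starting point. The count can also begin at the complex. That zero gives a barrier that comes to 38.9 kcal/mol above the complex of the two partners, in electronic energy at ωB97M-V/def2-TZVP//B3LYP-D3(BJ)/def2-SVP in the gas phase. Counted from the complex of the two partners the barrier in electronic energy at B3LYP-D3(BJ)/def2-SVP in the gas phase is 12.5 kcal/mol higher than counted from the separated molecules. Keep basis-set superposition in mind: with a double-zeta basis, partners that sit close use each other's basis functions, so the complex and the saddle point both come out a few kcal/mol too low relative to the separated molecules.

The end of the step comes last. The step has a reaction energy of 8.4 kcal/mol between the separate, relaxed molecules of the two sides, in electronic energy at ωB97M-V/def2-TZVP//B3LYP-D3(BJ)/def2-SVP in the gas phase. The blind forecast of 6.0 kcal/mol for the reaction energy in electronic energy between the separate, relaxed molecules of the two sides at ωB97M-V/def2-TZVP//B3LYP-D3(BJ)/def2-SVP in the gas phase lies 2.4 kcal/mol under the calculated value. The path has a reaction energy of 8.2 kcal/mol between the minima at the two ends of the path, in electronic energy at ωB97M-V/def2-TZVP//B3LYP-D3(BJ)/def2-SVP in the gas phase. The same path has a reaction energy of 11.7 kcal/mol between the minima at the two ends of the path, in electronic energy at B3LYP-D3(BJ)/def2-SVP in the gas phase.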